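In `NC(=O)/[C:2](O)=[C:8](/[NH2:3])[CH3:1]>>NC(=O)[C:2](O)([C-:8]=[NH2+:3])[CH3:1]`, C1-C2 has to be made and C1-C8 has to be broken. In this step a carbon-carbon bond forms, a carbon-carbon bond breaks, a carbon-nitrogen single bond becomes a double bond and a carbon-carbon double bond becomes a single bond; the steps of its class, steps that start from one molecule, taken from a public data set and computed anew, all share this pattern of bonds between the same elements. In the steps of one class the same bonds change and the same ones share an atom; the members have at most 10 non-hydrogen atoms.

What is the reactant? It is an uncharged open-chain molecule with its reacting double bond between C2 and C8. C2 carries a hydroxyl group and a primary amide group, attached through the amide's carbonyl carbon. C8 carries an amino group, whose nitrogen is N3, and a methyl group, whose carbon is C1.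

Where does the methyl group stand in each structure? It stands on C8 in the reactant and on C2 in the product.

Which bonds answer to that exchange? The carbon-carbon double bond of the step is C2-C8, which drops to a single bond. The carbon-nitrogen bond of the step is C8-N3, which rises to a double bond.

What is new in the product? C2 is a saturated carbon bonded to the hydroxyl oxygen, the amide carbon, C1 and C8. C8 has two neighbours, C2 and N3, and carries a formal negative charge. N3, with two hydrogens, carries a formal positive charge, and the molecule is neutral overall.

What shape do the reacting atoms take at the saddle point? Three of the four labelled atoms form a ring there, and the other labelled atom lies outside it.

Measured from the minimum at the reactant end of the path, the two barriers share one level, B3LYP-D3(BJ)/def2-SVP, which also gave geometries and harmonic frequencies; the gas counts as ideal, 1 atm, 298.15 K; in this class one molecule passes through the saddle point. A free energy of activation holds more than the electronic barrier: the changes in zero-point energy and thermal enthalpy, and the entropy change times minus the temperature. -2.0 kcal/mol: that is the correction of this step, whose barrier is 67.0 kcal/mol in electronic energy and 65.0 kcal/mol in free energy. 110 steps of the class are counted: their median correction is -1.6 kcal/mol, and four of five run from -2.5 kcal/mol to -0.8 kcal/mol; this step's correction lies inside that range. On a further step of the class take 1.6 kcal/mol off the electronic barrier and keep a margin of 0.9 kcal/mol: that held in at least four of five counted steps. The rule's answer for this step is 65.4 kcal/mol, the calculated barrier 65.0 kcal/mol; they part by 0.4 kcal/mol: inside the margin.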